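`FC(F)[C:4]#[N+:8][S-:1].CO/[CH:3]=[CH:6]/C=O>>CO[C@H:3]1[C:4](C(F)F)=[N:8][S:1][C@@H:6]1C=O`

`N#CC[C:4]#[N+:8][S-:1].CO/[CH:3]=[CH:6]/C=O>>CO[C@@H:3]1[C:4](CC#N)=[N:8][S:1][C@H:6]1C=O`

The two reactions drawn here belong to one class: read from left to right, each is a 1,3-dipolar cycloaddition of a nitrile sulfide to an alkene.

One group is swapped and nothing else: the difluoromethyl member has a difluoromethyl group on C4 of the nitrile sulfide, and the cyanomethyl member has a cyanomethyl group there. In the first, one carbon bears two fluorines and a hydrogen; in the second, a methylene carbon bears a cyano group. In both, the group's own carbon is bonded directly to C4, an atom that gains a bond, while the group's own atoms gain and lose none.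

The rest of the nitrile sulfide is common to both: C4 is triple-bonded to N8, N8 carries a formal positive charge, and S1, bonded to N8, carries a formal negative charge. The alkene is also identical in both members. C3 bears a methoxy group, C6 bears an aldehyde group, and the two stand trans across the C3-C6 double bond.

Two bonds form: C4-C3 and S1-C6. No bond breaks as drawn. C3-C6 drops to a single bond, and C4-N8, triple in the nitrile sulfide, is double in the product.

Each product is a five-membered ring of three carbons, one nitrogen and one sulfur. Around that ring, C3 keeps the methoxy group, C6 keeps the aldehyde group, and C4 keeps the swapped group.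

All barriers here are electronic energies in the gas phase; the geometries come from B3LYP-D3(BJ)/def2-SVP for both levels; a barrier means, for both members, the height above the separated molecules; a gap is called only where it is larger than 1.0 kcal/mol.

At B3LYP/def2-SVP one finds a barrier of 13.2 kcal/mol for the difluoromethyl member and of 12.1 kcal/mol for the cyanomethyl member; the cyanomethyl member's is the lower by 1.1 kcal/mol.

At B3LYP-D3(BJ)/def2-SVP the barrier is 3.9 kcal/mol for the difluoromethyl member and 2.4 kcal/mol for the cyanomethyl member: the cyanomethyl member has the lower barrier, by 1.5 kcal/mol.

The barriers move by -9.3 kcal/mol for the difluoromethyl member and by -9.7 kcal/mol for the cyanomethyl member between B3LYP/def2-SVP and B3LYP-D3(BJ)/def2-SVP; the cyanomethyl member's barrier less the difluoromethyl member's makes a gap of -1.1 kcal/mol before the change and of -1.5 kcal/mol after, a move of 0.4 kcal/mol.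

Among 522 counted pairs that 364 reactions of the class form, by size, the median move is 9.3 kcal/mol for a barrier and 0.6 kcal/mol for a gap, and eight gaps of ten move by 1.8 kcal/mol or less; among the 317 pairs with a called gap at B3LYP/def2-SVP the order is the same at B3LYP-D3(BJ)/def2-SVP for 227, the other way round for 8 and too close to call for 82; the count takes in this pair too.

For a further pair of this class, take the gap at B3LYP/def2-SVP as the estimate of the gap at B3LYP-D3(BJ)/def2-SVP, usually to within 1.8 kcal/mol; the barriers themselves move at least twice as far: 9.3 kcal/mol in the median against 0.6 kcal/mol; what is counted is what the change of level does to a pair's gap, not the error of either level.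

The gap of this pair moves by 0.4 kcal/mol, which lies within the 1.8 kcal/mol that covers eight cases of ten; the order of the two holds, with the cyanomethyl member the lower at B3LYP/def2-SVP as at B3LYP-D3(BJ)/def2-SVP.

How often such an estimate holds was counted on some computed cases of the class; for further cases it may hold less often.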